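For the step `[CH:4]#[N+:3][CH2-:2].C[C:8]#[C:5]C(F)(F)F>>C[C:8]1=[C:5](C(F)(F)F)[CH:4]=[N:3][CH2:2]1`, which bonds change, and what barrier does the calculation give? The step drawn here, read from left to right, is a 1,3-dipolar cycloaddition of a nitrile ylide to an alkyne. Two bonds have to be made, C4-C5 and C2-C8, and none has to be broken. The ylide `[CH:4]#[N+:3][CH2-:2]` is a chain of three heavy atoms: C4 carries one hydrogen and is triple-bonded to N3, which bears the formal positive charge, and N3 is singly bonded to C2, a methylene end with the formal negative charge. The alkyne `C[C:8]#[C:5]C(F)(F)F` has different groups at its two ends: C5 bears the trifluoromethyl group and C8 a methyl group. C4 of the ylide joins C5 of the alkyne, and C2 of the ylide joins C8. The product `C[C:8]1=[C:5](C(F)(F)F)[CH:4]=[N:3][CH2:2]1` is a neutral molecule with a five-membered ring. In it C5-C8 is drawn as a double bond, where the alkyne has a triple bond, and C4 is double-bonded to N3, which now carries no formal charge. Electronic energies in the gas phase, barriers from the complex of the two partners; both levels on geometries from B3LYP-D3(BJ)/def2-SVP. 9.8 kcal/mol at B3LYP-D3(BJ)/def2-SVP, 10.3 kcal/mol at ωB97M-V/def2-TZVP: this step's barrier moves by +0.5 kcal/mol between the two. In its class, 42 steps computed alike, the same change comes to +1.2 kcal/mol in the median and to between +0.4 kcal/mol and +1.8 kcal/mol in eight of ten: this step lies inside that span. A next step of this class computed alike: its barrier at B3LYP-D3(BJ)/def2-SVP plus the class's median, give or take 0.8 kcal/mol, is what to expect at ωB97M-V/def2-TZVP: it held in eight of ten or more of these steps. This step's own barriers, 9.8 kcal/mol at B3LYP-D3(BJ)/def2-SVP and 10.3 kcal/mol at ωB97M-V/def2-TZVP, differ by 0.5 kcal/mol; once the median is added the distance is 0.7 kcal/mol (the sum: 11.0 kcal/mol): within the allowance; for this one step adding the median widens the miss. This step belongs to the 42 steps counted.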